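Look first at what sits on the reacting atoms in `C[C:4]#[N+:5][CH2-:6].CN(C)[C:8]#[N:3]>>CN(C)[C:8]1=[N:3][CH2:6][N:5]=[C:4]1C`. C4 carries a methyl group and is triply bonded to N5, which has a formal positive charge. C6 is a methylene end on N5 with a formal negative charge. In the partner, C8 carries a dimethylamino group, and N3 carries nothing but its bond to C8. Join these ends and a five-membered ring closes: C4-C8 forms, and C6-N3 forms. C8-N3 and C4-N5, drawn triple on the left, stand double on the right.

The step drawn here, read from left to right, is a 1,3-dipolar cycloaddition of a nitrile ylide to a nitrile.

What do you want to know now? How high is the barrier of this step, how far does that number differ from one level to another, and what does each level give for the reaction energy? The saddle point and the minima on both sides were optimised at B3LYP-D3(BJ)/def2-SVP, and every other level you meet here is a single point on those geometries. The level is B3LYP-D3(BJ)/def2-SVP in the gas phase and the energies are given in electronic energy, unless something else is named; a barrier is counted from the separated molecules.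

Start at the geometry's own level. The calculation puts this step at a 9.3 kcal/mol barrier in electronic energy above the separated molecules at B3LYP-D3(BJ)/def2-SVP in the gas phase. Between the two sides you have a -68.7 kcal/mol reaction energy in electronic energy between the separate, relaxed molecules of the two sides at B3LYP-D3(BJ)/def2-SVP in the gas phase.

Now take the dispersion term away. What happens to the barrier? At B3LYP-D3(BJ)/def2-SVP, in electronic energy, the D3(BJ) dispersion term lowers the barrier, counted from the separated molecules, by 6.4 kcal/mol. Here you get a 15.7 kcal/mol barrier in electronic energy above the separated molecules at B3LYP/def2-SVP//B3LYP-D3(BJ)/def2-SVP in the gas phase. For the two sides, the answer is a -62.3 kcal/mol reaction energy in electronic energy between the separate, relaxed molecules of the two sides at B3LYP/def2-SVP//B3LYP-D3(BJ)/def2-SVP in the gas phase.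

Next, the other basis set, with the dispersion term kept. What does B3LYP-D3(BJ)/6-31G(d) give? You find a 6.5 kcal/mol barrier in electronic energy above the separated molecules at B3LYP-D3(BJ)/6-31G(d)//B3LYP-D3(BJ)/def2-SVP in the gas phase. The two sides stand at a -71.5 kcal/mol reaction energy in electronic energy between the separate, relaxed molecules of the two sides at B3LYP-D3(BJ)/6-31G(d)//B3LYP-D3(BJ)/def2-SVP in the gas phase. Set against B3LYP-D3(BJ)/def2-SVP, B3LYP-D3(BJ)/6-31G(d)//B3LYP-D3(BJ)/def2-SVP lowers the barrier, counted from the separated molecules, by 2.8 kcal/mol, both in electronic energy in the gas phase.

And with that basis set and no dispersion term? You read a 12.9 kcal/mol barrier in electronic energy above the separated molecules at B3LYP/6-31G(d)//B3LYP-D3(BJ)/def2-SVP in the gas phase. Beside it stands a -65.1 kcal/mol reaction energy in electronic energy between the separate, relaxed molecules of the two sides at B3LYP/6-31G(d)//B3LYP-D3(BJ)/def2-SVP in the gas phase. Set against B3LYP-D3(BJ)/def2-SVP, B3LYP/6-31G(d)//B3LYP-D3(BJ)/def2-SVP raises the barrier, counted from the separated molecules, by 3.6 kcal/mol, both in electronic energy in the gas phase.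

Now a different functional altogether, on the same structures. What does M06-2X/6-31G(d) say? It gives an 8.0 kcal/mol barrier in electronic energy above the separated molecules at M06-2X/6-31G(d)//B3LYP-D3(BJ)/def2-SVP in the gas phase. For the two sides you have a -75.7 kcal/mol reaction energy in electronic energy between the separate, relaxed molecules of the two sides at M06-2X/6-31G(d)//B3LYP-D3(BJ)/def2-SVP in the gas phase. Set against B3LYP-D3(BJ)/def2-SVP, M06-2X/6-31G(d)//B3LYP-D3(BJ)/def2-SVP lowers the barrier, counted from the separated molecules, by 1.3 kcal/mol, both in electronic energy in the gas phase.

One level remains: what of M06-2X/def2-TZVP? There you have an 11.5 kcal/mol barrier in electronic energy above the separated molecules at M06-2X/def2-TZVP//B3LYP-D3(BJ)/def2-SVP in the gas phase. The two sides come out at a -68.6 kcal/mol reaction energy in electronic energy between the separate, relaxed molecules of the two sides at M06-2X/def2-TZVP//B3LYP-D3(BJ)/def2-SVP in the gas phase. Set against B3LYP-D3(BJ)/def2-SVP, M06-2X/def2-TZVP//B3LYP-D3(BJ)/def2-SVP raises the barrier, counted from the separated molecules, by 2.2 kcal/mol, both in electronic energy in the gas phase.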